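Start at the reactant end of the path, where the two partners are two separate molecules in the drawing, and write the whole step out: `COC(=O)[C:6]#[N+:4][N-:1]C.C[C:2]#[C:9]C1OCCO1>>COC(=O)[c:6]1[n:4][n:1](C)[c:2](C)[c:9]1C1OCCO1`. As drawn, from left to right, this step is a 1,3-dipolar cycloaddition of a nitrile imine to an alkyne.

Take the left-hand partner first. It holds a chain of three atoms, C6, N4 and N1, with a formal plus charge on N4 and a formal minus charge on N1. C6 carries a methyl ester group, and N1 carries a methyl group. C6 and N4 are joined by a triple bond as drawn. The right-hand partner is an alkyne. Its triple bond runs between C2 and C9. C2 carries a methyl group, and C9 carries a cyclic acetal. That acetal ring holds five atoms, two of them oxygen, and it comes through the step unchanged in the drawing.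

Now the product side. Two bonds form, C6-C9 and N1-C2. The new ring holds five atoms, two of them nitrogen, and it keeps the ester group, both methyl groups and the acetal ring as substituents. The triple bonds C6-N4 and C9-C2 both end up as bonds of that ring. No bond breaks in the drawing.

The drawing settles the atoms and leaves the energies open. Unless the sentence names something else, read every energy as electronic energy at B3LYP-D3(BJ)/def2-SVP in the gas phase and every barrier as measured from the complex of the two partners. Bond orders are Wiberg bond orders in the IAO basis and charges are IAO charges.

Where on the path does the transition state lie? 20% of the stretch of the path in which the bonds change lies before the transition state. For the pair C6-C9 and N1-C2, at 20% of the stretch of the path in which the bonds change, the electronic energy at B3LYP-D3(BJ)/def2-SVP in the gas phase is 12.5 kcal/mol above the complex of the two partners, with C6-C9 at 2.30 Å (bond order 0.21), N1-C2 at 2.53 Å (0.16).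

How high does the transition state stand? The calculation finds a barrier that comes to 12.5 kcal/mol above the complex of the two partners, in electronic energy at B3LYP-D3(BJ)/def2-SVP in the gas phase. Beside it stands a barrier that comes to 14.1 kcal/mol above the complex of the two partners, in electronic energy at ωB97M-V/def2-TZVP//B3LYP-D3(BJ)/def2-SVP in the gas phase.

How far have the two forming bonds come at the transition state? At the transition state the two forming bonds stand, on average, at 15% of their change in bond order; under 40% counts as early and over 60% as late, so it is early; the per cent of the stretch measures something else, the place on the way. The path runs in one stage.

Then look once more at C6-C9 and N1-C2: at 99% of the stretch of the path in which the bonds change, the electronic energy at B3LYP-D3(BJ)/def2-SVP in the gas phase is 77.1 kcal/mol below the complex of the two partners, with C6-C9 at 1.47 Å (bond order 1.21), N1-C2 at 1.47 Å (1.16). The point at 99% of that stretch is not the path's end: its energy stands 26.2 kcal/mol above the minimum at the product end of the path. The step has a -103.3 kcal/mol reaction energy between the minima at the two ends of the path, in electronic energy at B3LYP-D3(BJ)/def2-SVP in the gas phase.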